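`COC(=O)O[C:9]1=[C:1](OC)[CH2:5][O:4][C:8](=O)[CH2:6]1>>COC(=O)O[C:9]([C:1](OC)=[CH2:5])=[CH2:6].O=[C:8]=[O:4]`

`CO[C:1]1=[C:9](O[Si](C)(C)C)[CH2:6][C:8](=O)[O:4][CH2:5]1>>CO[C:1]([C:9](O[Si](C)(C)C)=[CH2:6])=[CH2:5].O=[C:8]=[O:4]`

The pair shown is made of two reactions of a single class: from left to right as drawn, a retro-hetero-Diels-Alder loss of carbon dioxide from a 3,6-dihydro-2-pyranone to a diene each time.

One group separates the two structures: the methoxycarbonyloxy member carries a methoxycarbonyloxy group on C9, and the trimethylsiloxy member carries a trimethylsiloxy group there. On the left-hand side of each reaction stands a single molecule, a cyclic ester with a six-membered ring. The ring runs from C9 through C1, C5, O4 and C8 to C6 and back to C9, with a double bond between C9 and C1 and a methoxy group on C1. On the right-hand side stand two molecules: carbon dioxide, made of C8 with its two oxygens, and an open-chain diene with the carbon sequence C5, C1, C9, C6. In both reactions two bonds of the ring are gone, C6-C8 and C5-O4. C6-C9 rises to a double bond, as does C1-C5, and O4-C8 rises to a double bond in carbon dioxide, while C9-C1 drops to a single bond. The changed group is bonded through its oxygen to C9 on each side. C9 is itself an atom whose bonds change, as an end of C6-C9 and C9-C1, and it stands next to C6, an end of the broken C6-C8 bond.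

Which member has the lower, that is the more negative, reaction energy is said only for differences above 1.0 kcal/mol; the same structures, those optimised at B3LYP-D3(BJ)/def2-SVP, are used at both levels; neither the kind of energy nor the medium changes: each number is an electronic reaction energy in the gas phase; either member's reaction energy is a difference between the separate, relaxed molecules of the two sides: right-hand side less left-hand side. At M06-2X/def2-TZVP the methoxycarbonyloxy member shows a reaction energy of -1.7 kcal/mol, the trimethylsiloxy member one of -4.3 kcal/mol: a difference of 2.6 kcal/mol, and the trimethylsiloxy member lies lower. For the reaction energy at ωB97M-V/def2-TZVP the calculation returns -1.1 kcal/mol for the methoxycarbonyloxy member and -3.7 kcal/mol for the trimethylsiloxy member, so that the trimethylsiloxy member lies 2.6 kcal/mol lower. The trimethylsiloxy member's reaction energy less the methoxycarbonyloxy member's equals the energy of an exchange on paper, in which the trimethylsiloxy member's reaction runs forwards and the methoxycarbonyloxy member's backwards. The shifts from M06-2X/def2-TZVP to ωB97M-V/def2-TZVP are +0.6 kcal/mol (the methoxycarbonyloxy member) and +0.6 kcal/mol (the trimethylsiloxy member); the difference is -2.6 kcal/mol both times: unchanged to the tenth. For 387 pairs from 306 reactions of the class, the median shift of a reaction energy is 0.3 kcal/mol in size, the median change of a difference 0.3 kcal/mol; eight in ten differences change by 0.6 kcal/mol or less; ranking is possible at M06-2X/def2-TZVP for 272 pairs: at ωB97M-V/def2-TZVP the ranking comes out the same in 255, opposite in none, too close to call in 17; this pair is part of that count. For one more pair from the class, the difference at ωB97M-V/def2-TZVP can be put equal to the one at M06-2X/def2-TZVP, a rule that is off by 0.6 kcal/mol or less eight times out of ten; the lower member stays the lower in 255 of 272 pairs that can be ranked; single reaction energies are shifted no more than differences in this class: 0.3 kcal/mol against 0.3 kcal/mol in the median; the accuracy of either level is not what these counts test. The rule holds exactly here: the difference is the same to the tenth at both settings; the ranking is the same both times: the trimethylsiloxy member lies lower at M06-2X/def2-TZVP and at ωB97M-V/def2-TZVP.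

How often such an estimate holds was counted on some computed cases of the class; for further cases it may hold less often.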